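What does one exchange of group on the carbonyl carbon do to the passage of a trimethylsilyl group from carbon to oxygen? The cyclopropyl member runs as `C[Si:1](C)(C)[CH2:8][C:2](C1CC1)=[O:9]>>C[Si:1](C)(C)[O:9][C:2](C1CC1)=[CH2:8]`. Si1-O9 forms and Si1-C8 breaks, while C8-C2 rises to a double bond and C2-O9 drops to a single bond. The dimethoxymethyl member, `COC(OC)[C:2](=[O:9])[CH2:8][Si:1](C)(C)C`, carries its group on C2 in place of the cyclopropyl group of `C[Si:1](C)(C)[CH2:8][C:2](=[O:9])C1CC1`, and nothing else in the two molecules differs. The exchange therefore sits on C2 itself, next to both atoms between which Si1 moves. C2 keeps its bonds to C8 and O9, and no bond to Si1 ever touches it. Two questions are open. How high is the barrier with each group? And how do the bonds to Si1 stand at each transition state?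

For the energies, what follows is electronic energy at ωB97M-V/def2-TZVP on geometries from B3LYP-D3(BJ)/def2-SVP in the gas phase wherever nothing else is named, with each barrier counted from the reactant at its lowest located minimum. In the calculation, from the cyclopropyl member to the dimethoxymethyl member the barrier in electronic energy above the reactant at its lowest located minimum at ωB97M-V/def2-TZVP//B3LYP-D3(BJ)/def2-SVP in the gas phase goes up by 3.3 kcal/mol, from 30.6 kcal/mol to 33.9 kcal/mol.

The transition states come next, and for the progress of a bond, by bond order is meant the Wiberg bond order in the IAO basis, at B3LYP-D3(BJ)/def2-SVP. O9 is bonded to C2, the carbon that carries the exchanged group, and it is the atom that receives Si1. How far has Si1-O9 come in each member? In the computed structures, Si1-O9 has made 53% of its change in bond order at the transition state of the cyclopropyl member, while Si1-O9 has made 48% of its change in bond order at the transition state of the dimethoxymethyl member.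

C8 is the other neighbour of C2, and it is the atom that Si1 leaves. What of Si1-C8, and of the mean of the two bonds? The two members are about the same in the mean share of their change in bond order that the two forming and breaking bonds have made and the share of its change in bond order that Si1-C8 has made, all at the transition state. How do these two bonds stand against each other within the cyclopropyl member? Si1-C8 and Si1-O9 are about equally far along at the transition state of the cyclopropyl member. How evenly do the bonds change in each member? Here the synchronicity at the transition state of the cyclopropyl member, 0.98, is larger than that at the transition state of the dimethoxymethyl member, 0.92. And where on the path does the saddle point lie? The transition state is central in both members.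

Each member ends at its own product, `[CH2:8]=[C:2]([O:9][Si:1](C)(C)C)C1CC1` and `[CH2:8]=[C:2]([O:9][Si:1](C)(C)C)C(OC)OC`, with O9 bonded to Si1 and a methylene end on C2. The reaction energy in electronic energy between the separate, relaxed molecules of the two sides at ωB97M-V/def2-TZVP//B3LYP-D3(BJ)/def2-SVP in the gas phase for the dimethoxymethyl member, -9.8 kcal/mol, is lower than that for the cyclopropyl member, -7.4 kcal/mol. Beside the first pair of barriers stands a second, in which the barrier in electronic energy above the reactant at its lowest located minimum at B3LYP-D3(BJ)/def2-SVP in the gas phase for the cyclopropyl member, 34.1 kcal/mol, is lower than that for the dimethoxymethyl member, 39.0 kcal/mol.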